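`C/[N+:3]([CH2-:6])=[CH:2]/C#N.FC(F)(F)[C:9]#[CH:7]`

Which bonds have to be made between C2, C6, C7 and C9 in the reaction `C/[N+:3]([CH2-:6])=[CH:2]/C#N.FC(F)(F)[C:9]#[CH:7]>>C[N:3]1[CH2:6][CH:7]=[C:9](C(F)(F)F)[C@@H:2]1C#N`, and what does each of these atoms carry as drawn?

As drawn, from left to right, this step is a 1,3-dipolar cycloaddition of an azomethine ylide to an alkyne.

Two bonds have to be made, C2-C9 and C6-C7, and no bond breaks as drawn. C9-C7 is a triple bond in the alkyne and a double bond in the product, and C2-N3 is a double bond in the ylide and a single bond in the product. The ylide is a chain of three atoms, C2, N3 and C6, and its two carbon ends are the atoms that take up the new bonds. N3 stands in the middle: it bears the formal positive charge, a methyl group, a double bond to C2 and a single bond to C6. C6 is a methylene end with two hydrogens and the formal negative charge. C2 carries one hydrogen and a cyano group, and as drawn the cyano group stands trans to the methyl group across the double bond to N3. The alkyne is a three-carbon molecule: C7 is its terminal carbon, with one hydrogen, and C9 is its inner carbon, with a trifluoromethyl group. Neither molecule holds a ring. The drawn pairing joins the cyano-bearing end of the ylide to the carbon with the trifluoromethyl group, and the methylene end to the carbon with the hydrogen. The cyano group, the methyl group and the three carbon-fluorine bonds stay as drawn. The product is a five-membered ring of N3, C6, C7, C9 and C2, with C9-C7 as its ring double bond and with the cyano and trifluoromethyl groups on neighbouring ring atoms. It carries no formal charges, and C2 is a stereocentre, drawn as one configuration.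

Electronic energies in the gas phase, barriers from the complex of the two partners; both levels on geometries from B3LYP-D3(BJ)/def2-SVP. The barriers here count from the complex to which the two molecules first bind: at M06-2X/def2-TZVP it lies 5.2 kcal/mol below them, and from them the barrier would read -0.9 kcal/mol, a negative number.

The barrier of this step: 4.3 kcal/mol at M06-2X/def2-TZVP; 3.8 kcal/mol at ωB97M-V/def2-TZVP; the move, -0.5 kcal/mol. The class's own record, 137 steps computed alike: a median move of -0.5 kcal/mol, eight of ten from -0.9 kcal/mol to -0.2 kcal/mol: this step lies inside that span. The barrier at M06-2X/def2-TZVP with the class's median added came within 0.4 kcal/mol of the barrier at ωB97M-V/def2-TZVP in eight of ten or more of these steps: allow for as much on a next step of the class. For this step too the sum came within the allowance: 3.8 kcal/mol, 0.0 kcal/mol from its barrier at ωB97M-V/def2-TZVP; without the median added the miss is 0.5 kcal/mol; this step is one of the 137 steps counted.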